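Bonds to account for in `C[C:9]1=[C:4](c2ccc([N+](=O)[O-])cc2)[CH2:7]C[CH2:6]1>>C[C:9]1=[CH:6]C[CH:7]=[C:4]1c1ccc([N+](=O)[O-])cc1.[H][H]`: H7-H6 has to form, and H7-C7 and C6-H6 have to break. The step drawn here, read from left to right, is a loss of dihydrogen from a five-membered ring (a 1,4-elimination across the ring).

Reading the drawing: the reactant ring has five members, namely C9, C4, C7, C6 and one methylene carbon that links C7 to C6. C4 carries the nitrophenyl group and C9 carries the methyl group. H7 is bonded to C7 and H6 to C6, so the two departing hydrogens start on ring carbons separated by that methylene. They end up as one dihydrogen molecule. The ring also has to reorganise: C4-C9 drops to a single bond, C7-C4 rises to a double bond and C9-C6 rises to a double bond. The product ring therefore has two double bonds where the reactant ring has one.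

Note to self on the geometries: the saddle point and the minima on both sides were optimised at B3LYP-D3(BJ)/def2-SVP, and every other level here is a single point on those geometries. Open questions: how high does the saddle point lie above the reactant, and how much does that height differ from level to level on these same structures? What reaction energy does each level give?

The setting, unless another is named: electronic energy, B3LYP-D3(BJ)/def2-SVP, the gas phase, with a barrier measured from the reactant at its lowest located minimum.

Shifts go down in my notes ahead of the barriers. Start with the level that differs from the geometry's own in basis set alone: from B3LYP-D3(BJ)/def2-SVP to B3LYP-D3(BJ)/def2-TZVP//B3LYP-D3(BJ)/def2-SVP the barrier, counted from the reactant at its lowest located minimum, moves by 0.3 kcal/mol: the two values count as about the same; both barriers are in electronic energy in the gas phase. Next, another functional in that same basis set: from B3LYP-D3(BJ)/def2-SVP to M06-2X/def2-TZVP//B3LYP-D3(BJ)/def2-SVP the barrier, counted from the reactant at its lowest located minimum, rises by 4.8 kcal/mol; both barriers are in electronic energy in the gas phase. A third functional comes in two basis sets, so I take its two levels in turn. For the one, from B3LYP-D3(BJ)/def2-SVP to ωB97X-D/6-311+G(d,p)//B3LYP-D3(BJ)/def2-SVP the barrier, counted from the reactant at its lowest located minimum, rises by 5.7 kcal/mol; both barriers are in electronic energy in the gas phase. For the other, from B3LYP-D3(BJ)/def2-SVP to ωB97X-D/def2-TZVP//B3LYP-D3(BJ)/def2-SVP the barrier, counted from the reactant at its lowest located minimum, rises by 5.4 kcal/mol; both barriers are in electronic energy in the gas phase.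

Now the barriers themselves, in the same order, with the geometry's own level in front. Level after level on the same structures (the saddle point and the minima on both sides, from B3LYP-D3(BJ)/def2-SVP), the barrier in electronic energy above the reactant at its lowest located minimum in the gas phase reads 61.1 kcal/mol at B3LYP-D3(BJ)/def2-SVP, 61.4 kcal/mol at B3LYP-D3(BJ)/def2-TZVP, 65.9 kcal/mol at M06-2X/def2-TZVP, 66.8 kcal/mol at ωB97X-D/6-311+G(d,p) and 66.5 kcal/mol at ωB97X-D/def2-TZVP.

Now the reaction energies for the loss of dihydrogen, in that order again. The series opens with a 33.8 kcal/mol reaction energy between the separate, relaxed molecules of the two sides, in electronic energy at B3LYP-D3(BJ)/def2-SVP in the gas phase. Next stands a 31.1 kcal/mol reaction energy between the separate, relaxed molecules of the two sides, in electronic energy at B3LYP-D3(BJ)/def2-TZVP//B3LYP-D3(BJ)/def2-SVP in the gas phase. The calculation then has a 32.9 kcal/mol reaction energy between the separate, relaxed molecules of the two sides, in electronic energy at M06-2X/def2-TZVP//B3LYP-D3(BJ)/def2-SVP in the gas phase. The series closes with a 35.6 kcal/mol reaction energy between the separate, relaxed molecules of the two sides, in electronic energy at ωB97X-D/6-311+G(d,p)//B3LYP-D3(BJ)/def2-SVP in the gas phase and a 34.9 kcal/mol reaction energy between the separate, relaxed molecules of the two sides, in electronic energy at ωB97X-D/def2-TZVP//B3LYP-D3(BJ)/def2-SVP in the gas phase.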